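The bonds that change can be read off the drawn reaction `[H]/[O+:5]=[C-:6]\[CH:9](C)[CH2:1]N>>C/[CH:9]=[C:6](\[OH:5])[CH2:1]N`. The reactant is a hydroxycarbene drawn with an oxonium oxygen and a carbanionic carbon, joined to a methine carbon that carries a methyl group and an aminomethyl group. The product is an enol whose aminomethyl group sits on the hydroxyl-bearing carbon. C1-C6 forms and C1-C9 breaks.

The Wiberg bond orders (IAO basis, at B3LYP-D3(BJ)/def2-SVP) of the bonds that change, each at the reactant end of the path, at the transition state and at the product end: C1-C6 0.02, 0.39, 0.99; C1-C9 0.96, 0.38, 0.01; C6-O5 1.49, 1.17, 1.05; C6-C9 1.06, 1.45, 1.79. C1 is the methylene carbon of the aminomethyl group, C9 the methine carbon and C6 the carbene carbon; in the calculation, among the bonds that form or break the one furthest along at the transition state is C1-C9, which breaks, at 61% of its change in bond order; the one least far along is C1-C6, which forms, at 38%. The synchronicity at the transition state is 0.77: it is counted only over the bonds that form or break (C1-C6 and C1-C9), not over those that only change their order, and 1 would mean that all of them have gone through the same share of their change in bond order. In the mode that belongs to the single imaginary frequency of 473i cm-1 at the transition state, C1-C6 has the largest share of the stretching of the two forming and breaking bonds: 67%.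

The IAO charges on the labelled atoms, at B3LYP-D3(BJ)/def2-SVP, in e, again at the reactant end of the path, the transition state and the product end: O5 -0.32, -0.44, -0.48; C6 0.00, -0.09, 0.19; C1 -0.11, -0.09, -0.13; C9 -0.16, -0.14, -0.24. O5 is the oxygen of the hydroxyl group, bonded to C6 and to its own hydrogen; the computed structures show that among the labelled atoms O5 has become more negative by 0.12 e on the way to the transition state, more than any other. O5 sits next to C1-C6 through C6, and the C6-C9 bond lies between it and C1-C9. For the migration of the aminomethyl group from the methine carbon to the carbene carbon the calculation gives a barrier in electronic energy above the minimum at the reactant end of the path at ωB97M-V/def2-TZVP//B3LYP-D3(BJ)/def2-SVP in the gas phase that comes to 29.3 kcal/mol.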